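Notes to myself on this one. The step as drawn: `Br[c:8]1nc[cH:5][n:4][n:7]1.Clc1ccccc1C[C:1]#[CH:9]>>Clc1ccccc1C[c:1]1[c:8](Br)nc[cH:5][cH:9]1.[N:4]#[N:7]`. The ring of `Br[c:8]1nc[cH:5][n:4][n:7]1` has six atoms, three of them nitrogen. C8 carries the bromine and has N7 on one side and the third ring nitrogen on the other. C5 carries a hydrogen and has N4 beside it, and N4 is joined to N7. Going round the ring from C8 to C5 passes N7 and N4 one way, and the third nitrogen and a ring carbon bearing hydrogen the other way. On `[CH:9]#[C:1]Cc1ccccc1Cl` the triple bond joins C1 and C9. C1 carries the methylene group that leads to the chlorine-bearing benzene ring, and C9 carries a hydrogen.

The bonds to track: C8-C1 and C5-C9 form, C8-N7 and N4-C5 break. As drawn, C8 pairs with C1 and C5 pairs with C9, so the carbon with the bromine meets the carbon with the methylene group. Those two substituents sit on neighbouring ring atoms in `Clc1ccccc1Cc1cccnc1Br`, and N7 and N4 end up in `N#N`.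

The step drawn here, read from left to right, is a Diels-Alder reaction of a triazine or pyridazine with an alkyne in which dinitrogen leaves in the same kinetic step. From the saddle point the path followed at this level leads down to the aromatic ring and dinitrogen and passes the bicyclic adduct's geometry without stopping at a minimum.

Conventions for these notes: unless something else is named, an energy here is an electronic energy at B3LYP-D3(BJ)/def2-SVP in the gas phase and a barrier is counted from the complex of the two partners. Also, the bond orders are of Wiberg's kind, in the IAO basis.

Where on the path does the transition state lie? The transition state comes at 17% of the stretch of the path in which the bonds change. Keep C8-C1 and C5-C9 in view on the forming side, C8-N7 and N4-C5 on the breaking side: once 17% of the stretch of the path in which the bonds change lies behind, the electronic energy at B3LYP-D3(BJ)/def2-SVP in the gas phase has come to 27.1 kcal/mol above the complex of the two partners; C8-C1 measures 2.37 Å (bond order 0.27), C5-C9 measures 2.03 Å (0.41), C8-N7 measures 1.37 Å (1.25), N4-C5 measures 1.39 Å (1.23).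

How high is the barrier? The computed answer is a 27.1 kcal/mol barrier in electronic energy above the complex of the two partners at B3LYP-D3(BJ)/def2-SVP in the gas phase, with a 29.2 kcal/mol barrier in electronic energy above the complex of the two partners at ωB97M-V/def2-TZVP//B3LYP-D3(BJ)/def2-SVP in the gas phase right beside it.

How far have the four bonds come at the transition state? At the transition state the four forming and breaking bonds stand, on average, at 20% of their change in bond order; under 40% counts as early and over 60% as late, so it is early; the per cent of the stretch measures something else, the place on the way.

Which has come further there, C5-C9 or C8-N7? At the transition state, C5-C9 is further along than C8-N7.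

Do the bonds change together or one after the other? Along the path C8-N7 lags behind C8-C1, along the path N4-C5 lags behind C5-C9, and along the path C8-N7 and N4-C5 change together. The path runs in two stages through a single transition state, with no minimum between them.

Now the eye goes to C8-N7 and N4-C5, the two bonds holding N7 and N4 to the ring: once 75% of the stretch of the path in which the bonds change lies behind, the electronic energy at B3LYP-D3(BJ)/def2-SVP in the gas phase has come to 26.5 kcal/mol below the complex of the two partners; C8-C1 measures 1.48 Å (bond order 1.10), C5-C9 measures 1.46 Å (1.15), C8-N7 measures 1.85 Å (0.48), N4-C5 measures 1.82 Å (0.51). The point at 75% of that stretch is not the path's end: its energy stands 73.2 kcal/mol above the minimum at the product end of the path. The calculation gives a -99.7 kcal/mol reaction energy in electronic energy between the minima at the two ends of the path at B3LYP-D3(BJ)/def2-SVP in the gas phase.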